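`COC(=O)[C:7]1=[C:9](OC(C)=O)[C@H:2]2O[C@@H:5]1[CH:3]=[CH:8]2`

In the bicycle on the left, C7 carries a methyl ester group and C9 an acetoxy group, attached through its oxygen, and a double bond joins these two carbons: `COC(=O)[C:7]1=[C:9](OC(C)=O)[C@H:2]2O[C@@H:5]1[CH:3]=[CH:8]2>>COC(=O)[C:7]#[C:9]OC(C)=O.o1[cH:2][cH:8][cH:3][cH:5]1`. The step drawn here, read from left to right, is a retro-Diels-Alder loss of an alkyne from a 7-oxanorbornadiene to a furan.

How is the bicycle built? C2 and C5 are its bridgeheads, and each bears one hydrogen. Three bridges span them: a single oxygen atom, the pair C8 and C3, and the pair C9 and C7. C8 and C3 each bear one hydrogen and share a double bond. The carbons C2, C9, C7, C5, C3 and C8 make up a six-membered ring, and the oxygen bridge divides it into two five-membered rings.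

Which bonds tie the two molecules on the right to each other? There are two, C2-C9 and C5-C7, and both break. C2 is the bridgehead next to the carbon with the acetoxy group; C5 is the bridgehead next to the carbon with the ester group.

What do the oxygen bridge and the carbons C2, C8, C3 and C5 become? C2-C8 rises to a double bond, C3-C5 rises to a double bond, and C8-C3 drops to a single bond. This five-membered ring is now the furan, in which C2 and C5 each bear a hydrogen and the ring oxygen.

And the pair C7 and C9? C7-C9 rises to a triple bond, with the ester group on C7 and the acetoxy group on C9. Neither group has a bond that changes.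

Gas phase, electronic energies, barriers from the reactant at its lowest located minimum; the geometries come from B3LYP-D3(BJ)/def2-SVP. +4.0 kcal/mol: by so much this step's barrier moves from M06-2X/def2-TZVP, 45.8 kcal/mol, to ωB97M-V/def2-TZVP, 49.8 kcal/mol. Among the 193 steps of its class computed alike the median move is +3.8 kcal/mol; between +3.3 kcal/mol and +4.4 kcal/mol lie eight of ten: this step lies inside that span. A next step of this class computed alike: its barrier at M06-2X/def2-TZVP plus the class's median, give or take 0.6 kcal/mol, is what to expect at ωB97M-V/def2-TZVP: it held in eight of ten or more of these steps. For this step too the sum came within the allowance: 49.6 kcal/mol, 0.2 kcal/mol from its barrier at ωB97M-V/def2-TZVP; without the median added the miss is 4.0 kcal/mol; this step is one of the 193 steps counted.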